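The question is this: along what path does the following reaction run, from the structures on the left to the product on the right? `COC(=O)[N:5]=[N+:3]=[N-:6].CCC[C:2]#[C:8]C>>CCC[c:2]1[n:6][n:3][n:5](C(=O)OC)[c:8]1C`

The azide carries the ester group on N5: the carbonyl carbon of that group is bonded directly to N5, and a methoxy group completes it. N3 is the central nitrogen and bears the formal positive charge. N6 is the terminal nitrogen, bears the formal negative charge and has no substituent. The alkyne has a methyl group on C8 and a propyl group on C2, and the triple bond C8-C2 lies between these two groups.

Two bonds form: N5-C8 joins the nitrogen with the ester group to the carbon with the methyl group, and N6-C2 joins the terminal nitrogen to the carbon with the propyl group. The drawn product holds a ring of five atoms. In that ring the nitrogens N5, N3 and N6 lie in a row, and C8 and C2 complete it. The ester group stays on N5, the methyl group on C8 and the propyl group on C2. N5-N3 and N3-N6 are drawn as double bonds in the azide and C8-C2 as a triple bond in the alkyne; each of them stands in the ring of the product.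

The step drawn here, read from left to right, is a 1,3-dipolar cycloaddition of an azide to an alkyne.

Following the path takes energies and bond orders. Here the level is B3LYP-D3(BJ)/def2-SVP in the gas phase, energies are told in electronic energy and a barrier is measured from the complex of the two partners, save where something else is named. The bond orders are of Wiberg's kind, in the IAO basis and the charges are IAO charges.

Where does the transition state lie on the path? 29% of the stretch of the path in which the bonds change lies before the transition state. How far have the bond changes come by then? Judged by how far the bond changes have come at the transition state, 22% on average (under 40% early, over 60% late), the transition state is early; the per cent of the stretch says where it lies on the way, which is another measure. What do N5-C8 and N6-C2 look like at that point? Once 29% of the stretch of the path in which the bonds change lies behind, the electronic energy at B3LYP-D3(BJ)/def2-SVP in the gas phase has come to 22.2 kcal/mol above the complex of the two partners; N5-C8 measures 2.29 Å (bond order 0.22), N6-C2 measures 2.13 Å (0.31).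

How high is the barrier of the step? The calculation gives a 22.2 kcal/mol barrier above the complex of the two partners, in electronic energy at B3LYP-D3(BJ)/def2-SVP in the gas phase. Beside it stands a 26.0 kcal/mol barrier above the complex of the two partners, in electronic energy at ωB97M-V/def2-TZVP//B3LYP-D3(BJ)/def2-SVP in the gas phase. The path runs in one stage.

Then the atoms N5, C8, N6 and C2 once more: once 76% of the stretch of the path in which the bonds change lies behind, the electronic energy at B3LYP-D3(BJ)/def2-SVP in the gas phase has come to 9.5 kcal/mol below the complex of the two partners; N5-C8 measures 1.80 Å (bond order 0.81), N6-C2 measures 1.49 Å (1.04).

From the point at 76% of that stretch the energy has 49.4 kcal/mol yet to fall to the minimum at the product end of the path. In the calculation the step has a reaction energy of -58.9 kcal/mol between the minima at the two ends of the path, in electronic energy at B3LYP-D3(BJ)/def2-SVP in the gas phase.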